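`CCC(=O)[CH2:3][c:8]1[n:9][o:1][c:4](=O)[o:7]1>>CCC(=O)[CH2:3][N:9]=[C:8]=[O:7].O=[C:4]=[O:1]`

`N#Cc1cccc([CH2:3][c:8]2[n:9][o:1][c:4](=O)[o:7]2)c1>>N#Cc1cccc([CH2:3][N:9]=[C:8]=[O:7])c1.O=[C:4]=[O:1]`

One class holds both reactions shown: taken from left to right as drawn, either one is a loss of carbon dioxide from a dioxazolone to an isocyanate (the Lossen type).

Same in both: the reacting core. The left-hand side of each reaction is one molecule, a five-membered dioxazolone ring with the atoms in the order C8, N9, O1, C4, O7, closed by a bond from O7 back to C8. C4 bears a carbonyl oxygen outside the ring, and C8 bears the methylene carbon C3.

The right-hand side of each is two molecules. One is an isocyanate, with the chain C3, N9, C8, O7. The other is carbon dioxide, made up of C4, O1 and the carbonyl oxygen.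

Note for both reactions: the C3-N9 bond forms, and it is the one new bond between atoms that were not joined on the left. C3-C8 breaks, N9-O1 breaks and C4-O7 breaks, which opens the ring and leaves no ring in the core on the right. C8-O7 rises to a double bond. O1-C4 rises to a double bond.

The one changed group is the substituent on C3, and it stays on C3 on both sides, directly on an atom whose bonds change. In the propanoyl member, C3 is bonded to the carbonyl carbon of the propanoyl group. In the 3-cyanophenyl member, C3 is bonded to a carbon of the benzene ring, with the cyano group further off, in the meta position of that ring.

What is compared throughout is the electronic reaction energy in the gas phase; at neither level is a structure relaxed again: reactants and products stand as optimised at B3LYP-D3(BJ)/def2-SVP; lower means more negative or less positive, and a lower member is named only where the two differ by more than 1.0 kcal/mol; one definition serves both members: right-hand side less left-hand side, taken between the separate, relaxed molecules of the two sides.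

Taken at B3LYP/def2-SVP, the reaction energy is -44.7 kcal/mol in the propanoyl member's case and -43.0 kcal/mol in the 3-cyanophenyl member's, so that the propanoyl member lies 1.7 kcal/mol lower.

The reaction energies at B3LYP-D3(BJ)/def2-SVP are -41.7 kcal/mol (the propanoyl member) and -39.3 kcal/mol (the 3-cyanophenyl member), so that the propanoyl member lies 2.4 kcal/mol lower.

The difference, the 3-cyanophenyl member's reaction energy less the propanoyl member's, is what a formal exchange would cost or give: the 3-cyanophenyl member's reaction forwards together with the propanoyl member's backwards.

As the level changes, the propanoyl member's reaction energy shifts by +3.0 kcal/mol, the 3-cyanophenyl member's by +3.7 kcal/mol; that takes the difference from +1.7 kcal/mol to +2.4 kcal/mol: a change of 0.7 kcal/mol.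

For this class the count runs over 269 pairs, which draw on 190 reactions: the median shift of a reaction energy is 3.5 kcal/mol in size, the median change of a difference 0.1 kcal/mol; eight in ten differences change by 0.3 kcal/mol or less; 106 pairs can be ranked at B3LYP/def2-SVP, and at B3LYP-D3(BJ)/def2-SVP the ranking is unchanged in 96, reversed in none and lost, as too close, in 10; this pair was itself counted for the class.

For a pair of the class that was not counted, carry the difference at B3LYP/def2-SVP over unchanged; eight times out of ten the difference at B3LYP-D3(BJ)/def2-SVP lies within 0.3 kcal/mol of that; of the 106 ranked pairs the ranking survives in 96; one reaction energy alone shifts by 3.5 kcal/mol in the median, at least double the 0.1 kcal/mol of a difference; agreement between the two settings is counted; the accuracy of either level is a separate matter.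

This pair's own difference changes by 0.7 kcal/mol between the two settings, outside the rule's 0.3 kcal/mol; at B3LYP/def2-SVP as at B3LYP-D3(BJ)/def2-SVP, the lower reaction energy belongs to the propanoyl member.

How often such an estimate holds was counted on some computed cases of the class; for further cases it may hold less often.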